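In `CC(=O)[C@@H](C)[c:9]1[n:1][s:5][c:7](=O)[o:2]1>>CC(=O)[C@@H](C)[C:9]#[N+:1][S-:5].O=[C:7]=[O:2]`, two ring bonds have to break, C9-O2 and S5-C7, and no bond between new partners is made. The remaining changes lie in bonds already present: C9-N1 rises to a triple bond and C7-O2 rises to a double bond. The drawn ring has five members. It comes apart into two molecules, carbon dioxide holding C7 and O2, and an open chain ending in C9, N1 and S5, with a formal positive charge on N1 and a formal negative charge on S5. The carbon on C9 that bears a methyl group and an acetyl group takes no part in the bond changes as drawn. The step drawn here, read from left to right, is a loss of carbon dioxide from a 1,3,4-oxathiazol-2-one to a nitrile sulfide.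

The saddle point and the minima on both sides were optimised at B3LYP-D3(BJ)/def2-SVP. The levels B3LYP-D3(BJ)/def2-TZVP and M06-2X/6-31G(d) are single points on those geometries. How high is the barrier of this one saddle point at each level, and how far apart do the numbers lie? What energy separates the two sides of the step?

What follows is electronic energy at B3LYP-D3(BJ)/def2-SVP in the gas phase wherever nothing else is named, with each barrier counted from the reactant at its lowest located minimum.

With the basis set changed, in electronic energy in the gas phase, the change from B3LYP-D3(BJ)/def2-SVP to B3LYP-D3(BJ)/def2-TZVP//B3LYP-D3(BJ)/def2-SVP moves the barrier, counted from the reactant at its lowest located minimum, by 0.7 kcal/mol, which counts as about the same. With both functional and basis set changed, in electronic energy in the gas phase, the change from B3LYP-D3(BJ)/def2-SVP to M06-2X/6-31G(d)//B3LYP-D3(BJ)/def2-SVP raises the barrier, counted from the reactant at its lowest located minimum, by 7.0 kcal/mol.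

For the barriers themselves, keeping the structures of the saddle point and of the minima on both sides as B3LYP-D3(BJ)/def2-SVP gave them, the barrier in electronic energy above the reactant at its lowest located minimum in the gas phase is 32.8 kcal/mol at B3LYP-D3(BJ)/def2-SVP, 32.2 kcal/mol at B3LYP-D3(BJ)/def2-TZVP and 39.9 kcal/mol at M06-2X/6-31G(d).

Now the two sides of the step, taken as separate molecules. The calculation finds a reaction energy in electronic energy between the separate, relaxed molecules of the two sides at B3LYP-D3(BJ)/def2-SVP in the gas phase that comes to 16.2 kcal/mol. In the same order of levels, the other two values are a reaction energy in electronic energy between the separate, relaxed molecules of the two sides at B3LYP-D3(BJ)/def2-TZVP//B3LYP-D3(BJ)/def2-SVP in the gas phase that comes to 13.0 kcal/mol and a reaction energy in electronic energy between the separate, relaxed molecules of the two sides at M06-2X/6-31G(d)//B3LYP-D3(BJ)/def2-SVP in the gas phase that comes to 20.5 kcal/mol.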